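Let us start with what sits on and next to the reacting atoms, and here is the whole reaction as drawn: `O=[S:7]1(=O)[CH2:3][CH:6]=[C:5](c2cccc(F)c2)[CH2:8]1>>O=[S:7]=O.Fc1cccc([C:5]([CH:6]=[CH2:3])=[CH2:8])c1`. The reactant is a five-membered ring of one sulfur and four carbons. What does S7 carry? Two oxygens, each doubly bonded, and its two ring bonds, one to C3 and one to C8. What sits on C3 and C8? Each is a methylene carbon, with two hydrogens. Now look next door, at the two carbons of the ring double bond. C6 is bonded to C3 and carries one hydrogen. C5 is bonded to C8 and carries the aryl group, a phenyl ring with a fluorine in the meta position to the bond to C5. You therefore find the fluorophenyl group next to C8, and a carbon with one hydrogen next to C3.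

As drawn, from left to right, this step is a cheletropic loss of sulfur dioxide from a 3-sulfolene to a diene.

What leaves, and what stays? On the right you see two species, `O=[S:7]=O` and `[CH2:3]=[CH:6][C:5](=[CH2:8])c1cccc(F)c1`. S7 keeps both its oxygens and departs as sulfur dioxide. The four carbons stay in one chain, C3, C6, C5, C8, and that chain is the diene, with the fluorophenyl group still on C5. Which bonds change? C3-S7 breaks. C8-S7 breaks. Those are the two bonds that break, and both are bonds to the same sulfur atom. Does a new bond form between atoms that stood apart? No: every carbon-carbon connection of the product is already drawn in the ring. What changes among the carbons is the bond order. C3-C6 rises to a double bond. C5-C8 rises to a double bond. C6-C5 drops to a single bond. In the reactant you see one carbon-carbon double bond, inside the ring, between C6 and C5. In the product you see two, C3-C6 on one side of the single bond C6-C5 and C5-C8 on the other. Now read the two ends of the diene. At one end, C8 stands on the carbon with the fluorophenyl group; at the other, C3 stands on the carbon with the hydrogen.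

How far a bond has come means the share that it has made of its change in Wiberg bond order between the path's two ends; energies are electronic, at B3LYP-D3(BJ)/def2-SVP, in the gas phase, counted from the minimum at the reactant end of the path. 19.9 kcal/mol is the barrier, +1.8 kcal/mol the reaction energy. The saddle point in numbers: C3-S7 2.46 Å (bond order 0.28) and C8-S7 2.12 Å (bond order 0.47). The 408 steps of its class, computed alike, have a median of 54% for how far the two breaking bonds have come at the saddle point, and eight of ten lie between 50% and 58%; here it is 52% on the mean: this step lies inside that span. Up to a reaction energy of +1.1 kcal/mol, their median, these steps make up the half with the lower reaction energies, with saddle points at a median of 54%; the other half at 55%: within a point of each other: in this class the two halves do not part; this step is of the half with the higher reaction energies. Three classes computed alike, in the order of their median reaction energies, each with that median and with the median of how far the bonds have come at its saddle points: a 1,3-dipolar cycloaddition of an azomethine imine to an alkene, 120 steps: -37.5 kcal/mol, 31%; a [2+2] cycloaddition of a ketene with a carbonyl compound to a beta-lactone, 342 steps: -30.7 kcal/mol, 34%; this step's class, 408 steps: +1.1 kcal/mol, 54%. Within 4 points of the median of this step's class: there lie eight of ten or more of its steps, and so much a next step of the class has to allow for. This step's barrier is better taken from ωB97M-V/def2-TZVP, which on the same geometries gives 33.8 kcal/mol. For steps of this kind ωB97M-V/def2-TZVP puts the reaction energy about 13 kcal/mol higher than B3LYP-D3(BJ)/def2-SVP does, which would make it about +15 kcal/mol for this step. At ωB97M-V/def2-TZVP the median reaction energy for this step's class would be about +14 kcal/mol in place of +1.1 kcal/mol.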